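`C/[CH:6]=[CH:8]/[CH2:2][CH2:7]/[CH:1]=[CH:3]/c1ccco1`

The ring in which the bonds change holds six reacting atoms, C6, C8, C2, C7, C1 and C3, and at the transition state it has the shape of a boat. In the reactant, `C/[CH:6]=[CH:8]/[CH2:2][CH2:7]/[CH:1]=[CH:3]/c1ccco1`, these six atoms form one unbranched stretch of an open chain. C6 and C8 are joined by a double bond, C8 is bonded to the methylene carbon C2, C2 to the methylene carbon C7, and C7 to C1, and C1 and C3 are joined by a second double bond. Both double bonds are drawn trans.

Each end of the stretch carries one group. C6 bears a methyl group. C3 bears a furan ring, attached through the ring carbon next to the oxygen. Each of these two end carbons also has one hydrogen, as do C8 and C1, while C2 and C7 have two hydrogens each. None of the atoms of the furan ring belongs to the six.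

The reaction joins the two ends of the stretch: C6-C3 forms and the single bond C2-C7 breaks. In the same step, C8-C2 and C7-C1 each rise to a double bond, and C6-C8 and C1-C3 each drop to a single bond.

The product, `C[C@@H:6]([CH:8]=[CH2:2])[C@H:3](c1ccco1)[CH:1]=[CH2:7]`, is again an open chain, now with its backbone running C2, C8, C6, C3, C1, C7 and a vinyl group at each end. The methyl group remains on C6, which also carries the vinyl group made up of C8 and C2. The furan ring remains on C3, which also carries the vinyl group made up of C1 and C7. C6 and C3 are neighbouring stereocentres, each with four different substituents, and the product is drawn with a defined configuration at both.

As drawn, this reaction is a Cope rearrangement; a card of that class is counted over 34 such reactions that we have computed ourselves, each with a path that joins its two ends; all of them are computed here along the path that passes through a boat-shaped saddle point, and start from a 1,6-disubstituted 1,5-diene. A barrier counts from the minimum at the reactant end of the path; all energies are electronic, at ωB97M-V/def2-TZVP//B3LYP-D3(BJ)/def2-SVP in the gas phase. From 45.8 kcal/mol to 49.7 kcal/mol run the middle eight tenths of the card's barriers; the median of all is 47.8 kcal/mol. How far such an estimate carries, the members show: left out in turn and given the median of the others, they are missed by 1.5 kcal/mol on the mean; for 68% of them the estimate lies within two kcal/mol. Made without this reaction, the estimate is 48.0 kcal/mol. The calculation gives a barrier of 47.2 kcal/mol. This barrier lies inside the span in which eight of ten of the card's barriers lie. The estimate missed by 0.8 kcal/mol, too high; that is smaller than the card's mean error of 1.5 kcal/mol. At the saddle point, C6-C3 measures 2.28 Å to 2.35 Å in eight of ten of the card's reactions, 2.31 Å by the card's estimate and 2.35 Å in the calculation; C2-C7 measures 2.31 Å to 2.44 Å in eight of ten of the card's reactions, 2.37 Å by the card's estimate and 2.43 Å in the calculation. Judged by how far the bond changes have come, the transition state is central.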